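I read the drawing: `CCC[CH2:7][S:2][S@:9](C(C)C)=[O:5]>>CCC[CH:7]=[S:2].CC(C)[S:9][OH:5]`. C7 carries a propyl chain, the hydrogen H7 and the sulfur S2. S2 is joined to S9. S9 carries an isopropyl group and the oxygen O5.

As drawn, from left to right, this step is a syn elimination of a thiosulfinate over five centres, giving a thiocarbonyl compound and a sulfenic acid.

I commit to the bond changes. The H7-O5 bond forms. The H7-C7 bond breaks, and so does S2-S9. C7-S2 rises to a double bond, and S9-O5 drops to a single bond. Five atoms make up the ring at the transition state: C7, S2, S9, O5 and H7.

How high is the climb? The forecaster reasoned that a sulfur-sulfur bond would cleave more easily than the carbon-sulfur bond of a sulfoxide elimination. It expected the barrier a bit below that of an ordinary sulfoxide elimination. The forecaster argued that H7 would get no allylic or benzylic help, and that this would keep the barrier from being low.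

And the end of the step? The forecaster judged that the new carbon-sulfur pi bond would be weak. It reasoned that a strong C7-H7 bond and the S2-S9 bond would be traded for an H7-O5 bond and that weak pi bond. It expected the step to be uphill in electronic energy.

Now I need an energy. Energies are given in electronic energy at ωB97M-V/def2-TZVP//B3LYP-D3(BJ)/def2-SVP in the gas phase and a barrier is counted from the reactant at its lowest located minimum, unless something else is named.

The calculation arrives at a 27.4 kcal/mol barrier in electronic energy above the reactant at its lowest located minimum at ωB97M-V/def2-TZVP//B3LYP-D3(BJ)/def2-SVP in the gas phase. For the height of the climb, the blind forecast of 30.0 kcal/mol for the barrier in electronic energy above the reactant at its lowest located minimum at ωB97M-V/def2-TZVP//B3LYP-D3(BJ)/def2-SVP in the gas phase turned out 2.6 kcal/mol too high.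

I go through the kinds of energy one at a time. With zero-point energy I write down a 23.7 kcal/mol barrier in electronic energy with zero-point energy above the reactant at its lowest located minimum at ωB97M-V/def2-TZVP//B3LYP-D3(BJ)/def2-SVP in the gas phase. Enthalpy is my next stop, and there I have a 23.5 kcal/mol barrier in enthalpy above the reactant at its lowest located minimum at ωB97M-V/def2-TZVP//B3LYP-D3(BJ)/def2-SVP in the gas phase. Free energy comes next, as a 24.3 kcal/mol barrier in free energy (harmonic, 1 atm) above the reactant at its lowest located minimum at ωB97M-V/def2-TZVP//B3LYP-D3(BJ)/def2-SVP in the gas phase.

The treatment of low modes after Grimme gives each vibration an entropy between that of a harmonic oscillator and that of a free rotor, the softer the vibration the closer to the rotor, while zero-point energy and enthalpy stay harmonic. That treatment yields a 24.1 kcal/mol barrier in free energy (low modes after Grimme, 1 atm) above the reactant at its lowest located minimum at ωB97M-V/def2-TZVP//B3LYP-D3(BJ)/def2-SVP in the gas phase.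

I change the standard state and note a 24.3 kcal/mol barrier in free energy (harmonic, 1 M) above the reactant at its lowest located minimum at ωB97M-V/def2-TZVP//B3LYP-D3(BJ)/def2-SVP in the gas phase. The low-mode treatment there stands at a 24.1 kcal/mol barrier in free energy (low modes after Grimme, 1 M) above the reactant at its lowest located minimum at ωB97M-V/def2-TZVP//B3LYP-D3(BJ)/def2-SVP in the gas phase.

Where does the step lead? The path ends with a 16.7 kcal/mol reaction energy in electronic energy between the minima at the two ends of the path at ωB97M-V/def2-TZVP//B3LYP-D3(BJ)/def2-SVP in the gas phase. I also record a 7.9 kcal/mol reaction energy in electronic energy between the minima at the two ends of the path at B3LYP-D3(BJ)/def2-SVP in the gas phase. I then take a 20.8 kcal/mol reaction energy in electronic energy between the separate, relaxed molecules of the two sides at ωB97M-V/def2-TZVP//B3LYP-D3(BJ)/def2-SVP in the gas phase. The blind forecast of 18.0 kcal/mol for the reaction energy in electronic energy between the separate, relaxed molecules of the two sides at ωB97M-V/def2-TZVP//B3LYP-D3(BJ)/def2-SVP in the gas phase turned out 2.8 kcal/mol too low.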